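`[H]/[C-:9]=[NH+:1]/[C:2](=O)CC(N)O`

In the drawing the carbonyl carbon C2 sits on N1, and a single hydrogen sits on C9: `[H]/[C-:9]=[NH+:1]/[C:2](=O)CC(N)O>>[H]/[N:1]=[CH:9]/[C:2](=O)CC(N)O`. Sorted by what happens to the bonds, this step stands with steps that start from one molecule, from a public data set, recomputed at one level, in which likewise a carbon-carbon bond forms and a carbon-nitrogen bond breaks. In the steps of one class the same bonds change and the same ones share an atom; the members have at most 10 non-hydrogen atoms.

The reactant is a small open-chain molecule with eight non-hydrogen atoms. C9 is a terminal carbon that carries one hydrogen and a formal negative charge, and it is double-bonded to N1. N1 carries one hydrogen and a formal positive charge, and its remaining neighbour is C2. The molecule as a whole is neutral, with its two formal charges on adjacent atoms. Besides its oxygen, C2 bears a methylene group, and that group leads on to a carbon with an amino group and a hydroxyl group. In the step the acyl group, meaning C2 with its oxygen and its chain, trades N1 for C9 as its point of attachment: the C2-N1 bond breaks and the C2-C9 bond forms. C2, N1 and C9 are the reacting atoms, and at the saddle point they form a ring of three atoms. The product is an open-chain imine: C9 now bears C2 and one hydrogen, N1 is a terminal nitrogen with one hydrogen, and neither atom carries a formal charge.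

B3LYP-D3(BJ)/def2-SVP, gas phase, for energies, geometries and harmonic frequencies alike; in this class one molecule passes through the saddle point, and both barriers count from the minimum at the reactant end of the path. At absolute zero the vibrations still hold energy, the zero-point energy; its change up to the saddle point corrects the electronic barrier. In electronic energy the barrier is 27.5 kcal/mol, with zero-point energy 26.1 kcal/mol: this step's correction comes to -1.4 kcal/mol. Over 135 counted steps of the class: a median correction of -1.7 kcal/mol, -2.8 kcal/mol to -1.0 kcal/mol for four in five; this step's correction lies inside that range. With only the electronic barrier of a further step in hand: take off 1.7 kcal/mol, keep 1.1 kcal/mol as margin; at least four of five counted steps lay inside. Applied here the rule yields 25.8 kcal/mol, the calculation 26.1 kcal/mol; that leaves 0.3 kcal/mol, which is inside the margin.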